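Start with the link that turns: a carbonyl carbon bonded to a nitrogen that bears a hydrogen and an aromatic ring. You meet it in `[c:7]1(c[nH]nc1-c1onc([n:5]1)-c1ccc(Oc2ccc(cc2)C(F)(F)F)cc1)[NH:6][C:2]([c:4]1[n:8]cccc1)=[O:3]`, compound P, and in `c1c(cccc1)-c1c[c:10]([NH:14][C:13](=[O:15])[c:11]2sc3ccccc3[cH:12]2)c(O)cc1`, compound Q. In each the step is a rotation around the bond from carbon to nitrogen of an N-aryl amide. Alike at each axis are the carbonyl oxygen, the hydrogen on nitrogen and the aromatic carbon on that nitrogen. The source of the structures and energies is OrbMol v2, which is a neural network potential. The surroundings differ. In compound P, C2 carries a pyridine ring through C4, with N8 bonded to C4, and C7 belongs to a pyrazole ring whose neighbouring carbon holds an oxadiazole ring containing N5. In compound Q, C13 carries a benzothiophene through C11, with sulfur bonded to C11, and C10 belongs to a phenol ring with the hydroxyl on the adjacent carbon.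

Which way does compound P go? At the start C7 of compound P stands on the side of O3, and at the end H6 does. What happens to the axis? C2-N6 of compound P is 1.37 Å at the start, 1.43 Å in the transition state and 1.37 Å at the end. Where does H6, the hydrogen on N6, go? The distance H6···N8 of compound P goes from 2.2 Å at the start to 3.5 Å at the saddle and to 3.8 Å at the end. The distance H6···N5 of compound P moves from 3.1 Å through 2.2 Å at the saddle point to 2.2 Å. N6-C7 of compound P turns as well on the way, and a turn about C2-C4 of compound P comes with the motion. Barriers count from the starting minimum, in gas-phase electronic energy. What does the climb cost? You pay a 20.6 kcal/mol barrier for compound P. A single starting conformer stands behind each barrier. And the far side? The step of compound P ends 6.7 kcal/mol above its start. The potential imitates ωB97M-V in def2-TZVPD.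

Turn to the benzothiophene amide and watch H14, the hydrogen on N14. C10 and H14 of compound Q trade places: C10 is on the side of O15 at the start, H14 at the end. At the start the torsion angle O15-C13-N14-H14 of compound Q is about 175°, at the transition state 70°, at the end about 10°. The torsion O15-C13-N14-C10 of compound Q reads -61° at the saddle, against about -5° at the start and about -165° at the end. How does the axis respond here? C13-N14 of compound Q is 1.36 Å at the start, 1.44 Å in the transition state and 1.37 Å at the end. The total of the bond angles around N14 of compound Q reads about 340° at the saddle point, against 360° at the start and 360° at the end. At the transition state both groups on N14 of compound Q lean toward O15, one on each face of the carbonyl plane. And the bond to the benzothiophene? C13-C11 of compound Q is 1.49 Å at the start, 1.47 Å in the transition state and 1.49 Å at the end. At the start the departure from flat about C13-C11 of compound Q is about 15°, at the saddle point about 5°, at the end about 45°. N14-C10 of compound Q turns as well on the way, and a turn about C13-C11 of compound Q comes with the motion. What is the price on this path? You pay a climb of 13.6 kcal/mol to the saddle point for compound Q. The step of compound Q ends 2.5 kcal/mol above its start, which leaves 11.1 kcal/mol for the reverse step of compound Q. One saddle point was located for each molecule, and more may exist. How do the two compare? The barrier of compound P is 7.0 kcal/mol higher than that of compound Q. Look back at the drawings: the pyridine and pyrazole rings of compound P stand where compound Q holds benzothiophene and phenol rings. These are different molecules, so a gap in barrier need not come from the axis alone.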